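Which bonds have to be made and which have to be broken in `CC(C)O[C:8](=[O:3])[CH:1]=[C:2]=[O:7].CCO[C:4]#[CH:6]>>CCO[c:4]1[o:3][c:8](OC(C)C)[cH:1][c:2](=[O:7])[cH:6]1`? The step drawn here, read from left to right, is a [4+2] cycloaddition of an alpha-oxoketene with an alkyne to a 4H-pyran-4-one. Two bonds have to be made, O3-C4 and C2-C6, and no bond has to be broken outright: every other change is a change of order. Now look at what carries these atoms. In `CC(C)O[C:8](=[O:3])[CH:1]=[C:2]=[O:7]`, C2 is the central carbon of the ketene unit, doubly bonded to both C1 and O7. C1 bears one hydrogen and links the ketene unit to C8, the carbon of the ester group. C8 holds the carbonyl oxygen O3 and an isopropoxy group. So the four-atom unit O3, C8, C1, C2 has O3 at one end and C2 at the other. What about `[CH:6]#[C:4]OCC`? Its triple bond runs between C4 and C6; C4 bears the ethoxy group and C6 bears one hydrogen. Which end goes to which? O3 bonds to C4, the carbon with the ethoxy group, and C2 bonds to C6, the carbon with the hydrogen. Along the chain, O3-C8 drops to a single bond, C8-C1 rises to a double bond and C1-C2 drops to a single bond, while C4-C6 goes from triple to double. What is new in `CCO[c:4]1[cH:6][c:2](=[O:7])[cH:1][c:8](OC(C)C)[o:3]1`? A six-membered ring of O3, C4, C6, C2, C1 and C8, with O3 as its one ring oxygen. C4 carries the ethoxy group, C8 the isopropoxy group and C2 the carbonyl oxygen O7, and C1 and C6 each keep their hydrogen. Both barriers are electronic energies in the gas phase, counted from the separated molecules, on geometries from B3LYP-D3(BJ)/def2-SVP. The barrier of this step: 3.2 kcal/mol at B3LYP-D3(BJ)/def2-SVP; 9.9 kcal/mol at ωB97M-V/def2-TZVP; the move, +6.7 kcal/mol. Eight of ten of the 127 steps of its class computed alike show a move between +6.1 kcal/mol and +8.2 kcal/mol, with a median of +7.4 kcal/mol: this step lies inside that span. Add the class's median to a barrier at B3LYP-D3(BJ)/def2-SVP: in eight of ten or more of these steps the sum lay within 1.3 kcal/mol of the barrier at ωB97M-V/def2-TZVP; on a next step of the class allow for as much. For this step the sum is 10.6 kcal/mol and the barrier at ωB97M-V/def2-TZVP 9.9 kcal/mol: 0.7 kcal/mol apart, within the allowance; without the median added the miss is 6.7 kcal/mol; this step is one of the 127 steps counted.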